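What is the barrier of the step `C[C:9]([CH:7]=[CH2:8])=[CH2:1].CO/[CH:6]=[CH:3]/C=O>>CO[C@@H:6]1[CH2:8][CH:7]=[C:9](C)[CH2:1][C@H:3]1C=O`, and how does its value depend on the kind of energy and the starting point of the count?

On the alkene, a methoxy group sits on C6 and a formyl group on C3. On the diene, a methyl group sits on C9, next to the methylene end C1, and C8 is the other methylene end. The new bonds C8-C6 and C1-C3 form, so a six-membered ring closes. C7-C9 rises to a double bond, C8-C7 and C9-C1 drop to a single bond, and C6-C3 drops to a single bond. As drawn, from left to right, this step is a Diels-Alder reaction. The transition state considered has the endo shape, with formyl as the reference group, and it is s-cis.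

The forecaster reasoned that the formyl group on C3 would make the alkene a good partner. It reasoned that the methoxy group on C6 would feed density back and blunt that effect. The forecaster expected a barrier above that of a partner with the formyl group alone, though still in the usual range for a neutral thermal reaction of a simple diene. The forecaster reasoned that trading two pi bonds for two sigma bonds would release a great deal of energy. It thought that the lost conjugation in the alkene would take a little of that away.

The level is ωB97M-V/def2-TZVP//B3LYP-D3(BJ)/def2-SVP in the gas phase, the energies are given in electronic energy and a barrier is counted from the separated molecules, unless something else is named. The calculation finds a barrier of 24.6 kcal/mol above the separated molecules, in electronic energy at ωB97M-V/def2-TZVP//B3LYP-D3(BJ)/def2-SVP in the gas phase. The blind forecast of 21.0 kcal/mol for the barrier in electronic energy above the separated molecules at ωB97M-V/def2-TZVP//B3LYP-D3(BJ)/def2-SVP in the gas phase turned out 3.6 kcal/mol too low.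

The next kind of energy brings a barrier of 25.9 kcal/mol above the separated molecules, in electronic energy with zero-point energy at ωB97M-V/def2-TZVP//B3LYP-D3(BJ)/def2-SVP in the gas phase. Enthalpy comes out as a barrier of 25.2 kcal/mol above the separated molecules, in enthalpy at ωB97M-V/def2-TZVP//B3LYP-D3(BJ)/def2-SVP in the gas phase. The free energy of the same saddle point gives a barrier of 39.1 kcal/mol above the separated molecules, in free energy (harmonic, 1 atm) at ωB97M-V/def2-TZVP//B3LYP-D3(BJ)/def2-SVP in the gas phase. The treatment of low modes after Grimme gives each vibration an entropy between that of a harmonic oscillator and that of a free rotor, closer to the rotor the softer the vibration, while zero-point energy and enthalpy stay harmonic. With that treatment the figure becomes a barrier of 39.6 kcal/mol above the separated molecules, in free energy (low modes after Grimme, 1 atm) at ωB97M-V/def2-TZVP//B3LYP-D3(BJ)/def2-SVP in the gas phase. Changing the standard state gives a barrier of 37.2 kcal/mol above the separated molecules, in free energy (harmonic, 1 M) at ωB97M-V/def2-TZVP//B3LYP-D3(BJ)/def2-SVP in the gas phase. For the low modes after Grimme, the same change gives a barrier of 37.7 kcal/mol above the separated molecules, in free energy (low modes after Grimme, 1 M) at ωB97M-V/def2-TZVP//B3LYP-D3(BJ)/def2-SVP in the gas phase.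

The minimum at the reactant end of the path is the complex of the two partners, a starting point of its own. Counted from there, the saddle point stands at a barrier of 25.7 kcal/mol above the complex of the two partners, in electronic energy at ωB97M-V/def2-TZVP//B3LYP-D3(BJ)/def2-SVP in the gas phase. The free energy from this zero gives a barrier of 30.0 kcal/mol above the complex of the two partners, in free energy (harmonic, 1 atm) at ωB97M-V/def2-TZVP//B3LYP-D3(BJ)/def2-SVP in the gas phase. The low modes after Grimme and the other standard state give a barrier of 28.6 kcal/mol above the complex of the two partners, in free energy (low modes after Grimme, 1 M) at ωB97M-V/def2-TZVP//B3LYP-D3(BJ)/def2-SVP in the gas phase.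

The step ends in a -38.3 kcal/mol reaction energy between the separate, relaxed molecules of the two sides, in electronic energy at ωB97M-V/def2-TZVP//B3LYP-D3(BJ)/def2-SVP in the gas phase. The blind forecast of -37.0 kcal/mol for the reaction energy in electronic energy between the separate, relaxed molecules of the two sides at ωB97M-V/def2-TZVP//B3LYP-D3(BJ)/def2-SVP in the gas phase turned out 1.3 kcal/mol too high, which counts as a hit. The path itself has a -33.3 kcal/mol reaction energy between the minima at the two ends of the path, in electronic energy at ωB97M-V/def2-TZVP//B3LYP-D3(BJ)/def2-SVP in the gas phase. The same two minima also come with a -30.0 kcal/mol reaction energy between the minima at the two ends of the path, in electronic energy at B3LYP-D3(BJ)/def2-SVP in the gas phase.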